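The reaction as drawn, `COC(=O)C[N+:5](=[CH2:8])[O-:3].C/[CH:6]=[CH:1]/CO>>COC(=O)C[N:5]1[CH2:8][C@H:1](CO)[C@@H:6](C)[O:3]1`, joins the nitrone `[CH2:8]=[N+:5]([O-:3])CC(=O)OC` to the alkene `C/[CH:6]=[CH:1]/CO`. The nitrogen N5 of the nitrone carries a methylene group bearing a methyl ester. On the alkene, C6 carries a methyl group and C1 a hydroxymethyl group. In the second member, `COC(=O)C[N+:5](=[CH2:8])[O-:3].CO/[CH:1]=[CH:6]/C>>COC(=O)C[N:5]1[CH2:8][C@@H:1](OC)[C@H:6](C)[O:3]1`, the alkene `CO/[CH:1]=[CH:6]/C` has a methoxy group on C1 in place of the hydroxymethyl group, and the rest of the drawing stays as it was. The varied group therefore sits directly on an atom that gains a bond. C8-C1 forms in both members, and O3-C6 forms to close the five-membered ring. C8-N5 drops to a single bond, and C1-C6 drops to a single bond.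

The forecaster reasoned that the ester-bearing chain would withdraw density from the nitrone, so that the filled orbital of the alkene should meet the empty orbital of the nitrone. The forecaster judged that joining C8 to C1 would pair two electrophilic carbons in the methoxy member. The donation of the methoxy group should be largely wasted in this orientation. The forecaster reasoned that the hydroxymethyl group would be nearly neutral and would carry no such penalty. The forecaster thought that its hydroxyl group might reach toward O3 or the ester oxygen and pull the barrier down. The forecaster expected the hydroxymethyl member to have the lower barrier, and it guessed the size of the gap as well.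

Here the level is ωB97M-V/def2-TZVP//B3LYP-D3(BJ)/def2-SVP in the gas phase, energies are told in electronic energy and a barrier is measured from the separated molecules, save where something else is named. On the two barriers, the blind forecast that the hydroxymethyl member would have the lower barrier holds: the barrier in electronic energy above the separated molecules at ωB97M-V/def2-TZVP//B3LYP-D3(BJ)/def2-SVP in the gas phase for the hydroxymethyl member, 10.9 kcal/mol, is lower than that for the methoxy member, 14.0 kcal/mol. The blind forecast of 2.5 kcal/mol for the gap by which the hydroxymethyl member would lie below the other, both barriers taken in electronic energy above the separated molecules at ωB97M-V/def2-TZVP//B3LYP-D3(BJ)/def2-SVP in the gas phase, came out 0.6 kcal/mol too small, which counts as a hit. In the calculation, the barrier in electronic energy above the separated molecules at ωB97M-V/def2-TZVP//B3LYP-D3(BJ)/def2-SVP in the gas phase of the hydroxymethyl member lies 3.1 kcal/mol below that of the methoxy member.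

Attention now passes to the transition states, and the bond orders are of Wiberg's kind, in the IAO basis, at B3LYP-D3(BJ)/def2-SVP. Of the two saddle points, the transition state is early in both members. The bond to the varied carbon, C8-C1, is the first to ask about, and O3-C6 is the second. For the member with the oxygen on C1, the computed structure gives a direct answer: at the transition state of the methoxy member, C8-C1 and O3-C6 are about equally far along. Set side by side, the two members are about the same in the mean share of their change in bond order that the two forming bonds have made, the share of its change in bond order that C8-C1 has made, the share of its change in bond order that O3-C6 has made and the synchronicity, all at the transition state.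

The hydroxymethyl member ends in `COC(=O)CN1C[C@H](CO)[C@@H](C)O1`, and the methoxy member ends in `COC(=O)CN1C[C@@H](OC)[C@H](C)O1`. For these two ends of the step, the reaction energy in electronic energy between the separate, relaxed molecules of the two sides at ωB97M-V/def2-TZVP//B3LYP-D3(BJ)/def2-SVP in the gas phase for the hydroxymethyl member, -40.8 kcal/mol, is lower than that for the methoxy member, -35.5 kcal/mol. A second pair of barriers remains, and the barrier in electronic energy above the separated molecules at B3LYP-D3(BJ)/def2-SVP in the gas phase for the methoxy member, 6.6 kcal/mol, is higher than that for the hydroxymethyl member, 3.5 kcal/mol.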